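Which bonds change in this step, and what barrier does it have in each of two calculations on the same geometries? As drawn in `C[C@:1]1([N+](=O)[O-])[CH:6]=[CH:2][O:7]1>>C/[C:1]([N+](=O)[O-])=[CH:6]/[CH:2]=[O:7]`, a methyl group and a nitro group sit on C1, and C6 and C2 each carry one hydrogen atom. As drawn, from left to right, this step is a four-electron ring opening of a 2H-oxete.

The reactant, `C[C@:1]1([N+](=O)[O-])[CH:6]=[CH:2][O:7]1`, holds a four-membered ring of C1, C6, C2 and O7. C1 is the saturated ring carbon. Its four neighbours are O7, C6, the nitrogen of the nitro group and the methyl carbon, all different, and the drawing gives this stereocentre one configuration. C6 and C2 share the double bond of the ring, and O7 links C2 to C1 through two single bonds. The nitro group carries a formal plus charge on nitrogen and a formal minus charge on one oxygen, and the molecule as a whole is neutral.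

Four bonds change, and all four lie in the ring. O7-C1 breaks, and it is the one bond that is lost. O7-C2 rises to a double bond. C6-C1 rises to a double bond. C2-C6 drops to a single bond. The methyl group, the nitro group and both hydrogen atoms stay on their carbons, and no atom enters or leaves, so reactant and product are isomers. The product, `C/[C:1](=[CH:6]/[CH:2]=[O:7])[N+](=O)[O-]`, is an open chain with an aldehyde group made of C2 and O7 and a new carbon-carbon double bond between C6 and C1, across which the drawing places the methyl group and C2 on opposite sides. C1 now has three neighbours and is not a stereocentre.

Geometries from B3LYP-D3(BJ)/def2-SVP; on them electronic energies in the gas phase, barriers from the reactant at its lowest located minimum. Between B3LYP-D3(BJ)/def2-SVP and B3LYP-D3(BJ)/def2-TZVP this step's barrier moves by -1.4 kcal/mol: from 26.0 kcal/mol to 24.6 kcal/mol. The 206 steps of its class computed alike show -1.8 kcal/mol in the median for that change, eight of ten between -2.4 kcal/mol and -1.3 kcal/mol: this step lies inside that span. What to allow for on a next step of this class computed alike: 0.6 kcal/mol around the barrier at B3LYP-D3(BJ)/def2-SVP with the class's median added, as in eight of ten or more of these steps. For this step the sum is 24.2 kcal/mol and the barrier at B3LYP-D3(BJ)/def2-TZVP 24.6 kcal/mol: 0.4 kcal/mol apart, within the allowance.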